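Look at what sits on the reacting atoms in `C(C=C(C)C)C[C@](OC[C:1]#[CH:5])(C)C=C.[N:9](=[N+:4]=[N-:8])Cc1ccc(F)cc1>>Fc1ccc(C[n:9]2[cH:5][c:1]([n:8][n:4]2)CO[C@](CCC=C(C)C)(C=C)C)cc1`. C5 is the open end of the alkyne and carries one hydrogen. C1, its partner in the triple bond, carries a methylene group tied to the ether oxygen. Beyond that oxygen stands a stereocentre with a methyl group, a vinyl group and a chain with a dimethyl-substituted alkene. On the azide, N9 carries the fluorobenzyl group, N4 is the middle nitrogen and N8 is the terminal nitrogen with nothing on it. In kind, the step is a cycloaddition of an azide to a terminal alkyne that gives the 1,4-triazole. The new bonds are C5-N9 and C1-N8. The product has a five-membered triazole ring.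

The forecaster saw the structures, the changing bonds, the method and the questions, but no number. The forecaster judged the alkyne to be unactivated, so it expected no strong polar acceleration. The forecaster reasoned that the barrier must pay for bending the azide and the alkyne. It expected early bonding to repay only part of that cost. The forecaster argued that weak attraction between the partners would be lost at the transition state and add to the barrier.

On the geometry, the forecaster expected both new bonds to be clearly engaged and unequal. The forecaster reasoned that the bond to the substituted azide nitrogen should be the shorter one at the saddle point. It judged that the unhindered alkyne carbon C5 would favour C5-N9. It reasoned that C1-N8 should be the longer bond, with the substituted alkyne carbon and the terminal azide nitrogen at its two ends. OrbMol v2 (a neural network potential) provided both geometries and energies. The potential imitates ωB97M-V/def2-TZVPD. A small network taught on similar steps at the potential's target DFT level corrected both geometries and energies.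

How long are the forming bonds in the calculation? The optimised structure has a C5-N9 length of 2.13 Å and C1-N8 at 2.13 Å in the transition structure. The forecast of 2.02 Å for C5-N9 lay 0.11 Å too short. The forecast of 2.24 Å for C1-N8 lay 0.11 Å too long.

GFN2-xTB supplied the Wiberg bond orders and the charges. The new bonds show a bond order of 0.27 for C5-N9 in the transition structure and a bond order of 0.28 for C1-N8. The alkyne and azide bonds show a bond order of 2.58 for C5-C1, a bond order of 1.45 for N9-N4 and a bond order of 2.10 for N4-N8.

Now the energy. Gas-phase electronic energy is meant, measured from the complex of both partners. The climb comes out as a 24.5 kcal/mol barrier. The blind forecast of 23.0 kcal/mol for the barrier was 1.5 kcal/mol too low. The start is one located arrangement of the partners, in one conformer, which need not be the lowest.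

Where does the step finish? The finished ring has C5-N9 of length 1.35 Å at the path's product end and a C1-N8 distance of 1.36 Å in the path's last minimum. For the whole step the calculation gives a -71.7 kcal/mol reaction energy, between the path's two minima.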